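What did the forecaster have to go on? Only the drawn structures, the list of bonds that change, the level and the medium. No energy, no length and no bond order from the calculation was in view.

What do the structures show? The reactant `[H]/N=C(\C)[C:9]1([CH3:8])/[C:7](=N/[H])[CH2:2]1` holds a three-membered ring made of C9, C7 and C2. C9 bears the methyl carbon C8 and an imine side chain, C7 bears an imine nitrogen of its own, and C2 is a methylene group. The product `[H]/N=C(\C)[C:9](/[C:7](=N/[H])[CH3:8])=[CH2:2]` is an open chain. Between the two pictures C7-C2 breaks, C8-C9 breaks, and C8-C7 forms. The drawn bond C9-C2 rises to a double bond. The four reacting atoms make a ring of four at the saddle point.

How did the forecaster reason toward a barrier? The forecaster reasoned that opening the small ring would pay back part of the cost of the step. It thought that the imine on C7 would spread out the character that develops there as C7-C2 stretches, and that this should ease the cleavage. Against that, the forecaster judged methyl to be a poor migrating group, so that a bridging arrangement of C8 between C9 and C7 should be costly. From these weights it guessed one barrier.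

How did it picture the saddle point? The forecaster expected a product more stable than the reactant. The forecaster argued that a methyl shift would need a developed bridging geometry. It concluded that the transition state should be central, and it guessed one stretched length for C7-C2 and one for the forming C8-C7.

What is the geometry at the saddle point? The calculation gives lengths of 2.17 Å for C8-C7 and 1.90 Å for C8-C9 and 2.47 Å for C7-C2 at the transition state.

How far has each bond changed there? A word on terms: by bond order is meant the Wiberg bond order in the IAO basis, by charge the IAO charge, at B3LYP-D3(BJ)/def2-SVP on the data set's geometries. On the ring bond and the departing methyl bond: C7-C2 has made 80% of its change in bond order at the transition state, and C8-C9 has made 49% of its change in bond order. For the new bond, C8-C7 has made 29% of its change in bond order. Over the set, the three forming and breaking bonds have made 53% of their change in bond order on average. The calculation also gives a bond order of 1.35 for C9-C2 and a synchronicity of 0.74 at the transition state.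

Where does the charge sit? The calculation puts a charge of -0.57 e on C2 at the transition state and a charge of 0.30 e on C7.

How are the energies stated? Here the level is B3LYP-D3/TZVP in the gas phase and the energies are given in electronic energy, unless something else is named; a barrier is counted from the reactant as the data set optimised it on its own. The energies are the RGD1 data set's own, at B3LYP-D3/TZVP; the set assigned the saddle point to this reaction with a trained classifier and reports no path followed from it at a DFT level; bond orders and charges are ours, at B3LYP-D3(BJ)/def2-SVP on the data set's geometries.

How high is the climb? The calculation gives a barrier of 77.4 kcal/mol in electronic energy at B3LYP-D3/TZVP in the gas phase (above the reactant as the data set optimised it on its own).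

What of the two sides? The calculation gives a reaction energy in electronic energy at B3LYP-D3/TZVP in the gas phase (between the molecules of the two sides, each as the data set optimised it on its own) that comes to -19.4 kcal/mol. For the way back it gives a reverse barrier of 96.8 kcal/mol in electronic energy at B3LYP-D3/TZVP in the gas phase (above the product as the data set optimised it on its own).

What became of the forecast, item by item? On the barrier: the blind forecast of 40.0 kcal/mol for the barrier in electronic energy at B3LYP-D3/TZVP in the gas phase (above the reactant as the data set optimised it on its own) was 37.4 kcal/mol too low. On the new bond: the blind forecast of 2.05 Å for C8-C7 at the transition state was 0.12 Å too short, which counts as a hit. On the ring bond: the forecast of 2.25 Å for C7-C2 was 0.22 Å too short. On the look of the saddle point: the blind forecast that the transition state would be central holds: this is a central transition state.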